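Student: How far does reasoning from the bare structures get with this step, and where does the calculation land?

Tutor: Let us begin with what the forecaster could see, and what not. It could see the structures and the bonds that change, and it could see no number of the calculation. You should start from the same place. The reaction as drawn is `Brc1ccc(/[C:4]([CH3:2])=[CH:9]/[CH:7]=[O:5])cc1>>Brc1ccc([C:4](=[CH2:2])/[CH:9]=[CH:7]\[OH:5])cc1`.

Take the left side atom by atom. C4 carries the bromophenyl ring and a methyl group, whose carbon is C2, and H2 is one of the hydrogens on C2. C4 is doubly bonded to C9, C9 is joined to C7, and C7 is the aldehyde carbon, doubly bonded to O5. On the right, the former H2 sits on O5. So H2-O5 forms and H2-C2 breaks. The drawing also shows the rest of the change: C2-C4 rises to a double bond, C4-C9 drops to a single bond, C9-C7 rises to a double bond and C7-O5 drops to a single bond.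

As drawn, from left to right, this step is a [1,5] sigmatropic shift of hydrogen from a methyl group, cis to the carbonyl group, to the oxygen of an enone or enal, giving a dienol.

Now follow the forecaster from there. The forecaster reasoned that the conjugated aldehyde would be more stable than the dienol. The forecaster judged the step to run uphill, and it expected a transition state lying toward the product side. It expected the moving hydrogen to stand closer to oxygen than to carbon at that point. The forecaster pictured a stretched carbon-hydrogen bond and an oxygen-hydrogen distance moderately beyond a normal hydroxyl bond. For the climb, the forecaster mistook the methyl carbon-hydrogen bond, which is allylic and so activated, for a strong and unactivated one, and it expected that bond to be the main cost. Oxygen as the receiving atom should lower the barrier somewhat. The bromophenyl group should help a little by conjugation. The forecaster assumed that entropy would change little. The forecaster concluded with a figure for the barrier, a figure for each of the two distances and a late transition state.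

Now we turn to the energies, where the level is B3LYP-D3(BJ)/def2-TZVP//B3LYP-D3(BJ)/def2-SVP in the gas phase, the energies are given in free energy (harmonic, 1 M) and a barrier is counted from the minimum at the reactant end of the path, unless something else is named. The computed step carries a reaction energy of 9.8 kcal/mol between the minima at the two ends of the path, in free energy (harmonic, 1 M) at B3LYP-D3(BJ)/def2-TZVP//B3LYP-D3(BJ)/def2-SVP in the gas phase. As for the shape of the path, the path has a single stage. The climb comes next. One set of structures, the saddle point and the minima on both sides as optimised at B3LYP-D3(BJ)/def2-SVP, gives a barrier in free energy (harmonic, 1 M) above the minimum at the reactant end of the path in the gas phase of 24.6 kcal/mol at B3LYP-D3(BJ)/def2-SVP, 27.9 kcal/mol at B3LYP-D3(BJ)/6-31G(d), 22.9 kcal/mol at PBE0-D3(BJ)/def2-TZVP, 26.8 kcal/mol at ωB97X-D/def2-TZVP and 25.2 kcal/mol at B3LYP-D3(BJ)/def2-TZVP. The blind forecast of 32.0 kcal/mol for the barrier in free energy (harmonic, 1 M) above the minimum at the reactant end of the path at B3LYP-D3(BJ)/def2-TZVP//B3LYP-D3(BJ)/def2-SVP in the gas phase proved 6.8 kcal/mol too high.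

Keep your eye on the moving hydrogen from here on. The methyl group of the reactant has an H2-C2 distance of 1.09 Å at the reactant end of the path. The saddle point has an H2-C2 distance of 1.40 Å at the transition state. The forecast of 1.42 Å for H2-C2 proved 0.02 Å too long, which counts as a hit.

Look at the oxygen side in the same way. The finished hydroxyl group of the dienol has an H2-O5 distance of 0.97 Å at the product end of the path. The optimised saddle point has an H2-O5 distance of 1.25 Å at the transition state. The forecast of 1.27 Å for H2-O5 proved 0.02 Å too long, which counts as a hit.

Distances are one measure, and bond orders and charges are another: the bond orders are of Wiberg's kind, in the IAO basis and the charges are IAO charges, at B3LYP-D3(BJ)/def2-SVP. The two bonds to hydrogen come out as H2-O5 with a bond order of 0.42 at the transition state and H2-C2 with a bond order of 0.43. Along the chain, the saddle point carries C2-C4 with a bond order of 1.35 and C9-C7 with a bond order of 1.41. The remaining pair comes to C4-C9 with a bond order of 1.33 and C7-O5 with a bond order of 1.43.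

Now the charges, each atom taken at both places. The moving atom has a charge of 0.17 e on H2 at the reactant end of the path and a charge of 0.27 e on H2 at the transition state. The carbon it leaves shows a charge of -0.41 e on C2 at the reactant end of the path and a charge of -0.46 e on C2 at the transition state. The oxygen it reaches shows a charge of -0.40 e on O5 at the reactant end of the path and a charge of -0.41 e on O5 at the transition state.

That leaves your last question, how far the two bonds to hydrogen have come. H2-O5 has made 51% of its change in bond order, and H2-C2 has made 55% of its change in bond order. H2-C2 and H2-O5 are about equally far along at the transition state. On average the two forming and breaking bonds stand at 53% of their change in bond order at the transition state. The blind forecast that the transition state would be late does not hold: the transition state is central.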